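Which bonds change in the step `COC(=O)c1ccc([C:9]2=[C:1](Cl)[CH2:2][O:6][C:8](=O)[CH2:5]2)cc1>>COC(=O)c1ccc([C:9]([C:1](Cl)=[CH2:2])=[CH2:5])cc1.O=[C:8]=[O:6]`, and what does the calculation give for its barrier?

The step drawn here, read from left to right, is a retro-hetero-Diels-Alder loss of carbon dioxide from a 3,6-dihydro-2-pyranone to a diene.

C5-C8 and C2-O6 are the two bonds that break, and no bond has to be made between atoms that were apart. The remaining changes lie in bonds already present: C5-C9 rises to a double bond, C1-C2 rises to a double bond, O6-C8 rises to a double bond, and C9-C1 drops to a single bond.

The reactant holds a six-membered ring of five carbons and one oxygen, running through C9, C1, C2, O6, C8 and C5. C8 is a carbonyl carbon: it carries a double-bonded oxygen outside the ring and is bonded to O6 and C5. O6 is the ring oxygen, single-bonded to C2 and C8. C2 and C5 are methylene carbons, each with two hydrogens. C1 and C9 share the one carbon-carbon double bond of the ring. C1 bears a chlorine atom. C9 bears a benzene ring, which carries a methyl ester group in the para position to that link. None of the bonds of the methyl ester group or of the benzene ring changes.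

Two molecules come out of the step, and the ring is gone. One is carbon dioxide, in which C8 now bears two double bonds to oxygen. The other is an open-chain diene: C5 and C2 are now terminal methylene ends, double-bonded to C9 and C1, with the benzene ring still on C9 and the chlorine atom still on C1.

On geometries from B3LYP-D3(BJ)/def2-SVP throughout: electronic energies in the gas phase, with barriers from the reactant at its lowest located minimum. Between B3LYP/def2-SVP and B3LYP-D3(BJ)/def2-SVP this step's barrier moves by -1.6 kcal/mol: from 41.3 kcal/mol to 39.7 kcal/mol. The class's own record, 476 steps computed alike: a median move of -1.0 kcal/mol, eight of ten from -1.7 kcal/mol to -0.1 kcal/mol: this step lies inside that span. What to allow for on a next step of this class computed alike: 0.9 kcal/mol around the barrier at B3LYP/def2-SVP with the class's median added, as in eight of ten or more of these steps. For this step the sum is 40.3 kcal/mol and the barrier at B3LYP-D3(BJ)/def2-SVP 39.7 kcal/mol: 0.6 kcal/mol apart, within the allowance.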